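Start with what is drawn. The ether `CCO[C@H]1C[C@H]1C` is a three-membered carbon ring that carries a methyl group on one carbon and an ethoxy group on the neighbouring one. With the reacting atoms marked it is `C[C@@H]1C[C@@H:1]1[O:5][CH2:3][CH3:8]`. C1 is the ring carbon that bears the oxygen O5 and one hydrogen, H1. O5 is joined on its other side to the methylene carbon C3, and C3 is joined to the terminal carbon C8, which carries H8 among its hydrogens. The methyl group on the ring sits one carbon away from C1 and takes no part in the bond changes.

The products are ethylene `[CH2:8]=[CH2:3]`, dihydrogen `[H][H]` and the methyl-substituted ring ketone `C[C@@H]1C[C:1]1=[O:5]`. To get there, three bonds break and one bond forms. C3-O5 breaks and frees the two-carbon piece. C8-H8 breaks, and C1-H1 breaks. H8-H1 forms. As drawn, C8-C3 rises to a double bond and O5-C1 rises to a double bond. The reacting atoms C1, H1, H8, C8, C3 and O5 make up a ring of six atoms at the transition state.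

What would one expect from the structures alone? The forecaster reasoned that the two hydrogens must come close to each other while still attached to their carbons, and it expected this to make the climb costly. It also expected the products to lie well above the ether in energy, which should add to the barrier. The forecaster thought that H1 is the more loosely bound of the two hydrogens, since it sits next to oxygen on a ring carbon. It therefore expected C1-H1 to change before H8-H1, with H8 pulled off C8 only afterwards. To the forecaster that sequence should give a path in two stages through one saddle point. The saddle point itself was expected to be central.

Now to the computed path. On conventions, the level is B3LYP-D3(BJ)/def2-SVP in the gas phase and the energies are given in electronic energy, unless something else is named; a barrier is counted from the minimum at the reactant end of the path. For the bonds, by bond order is meant the Wiberg bond order in the IAO basis.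

The place to look at is the top of the path, where all four bonds that form or break in the six-atom ring can be inspected at once: 64% into the stretch of the path in which the bonds change, the electronic energy at B3LYP-D3(BJ)/def2-SVP in the gas phase stands at 83.0 kcal/mol above the minimum at the reactant end of the path; H8-H1 is 0.91 Å long (bond order 0.51), C8-H8 is 1.52 Å long (0.33), C3-O5 is 2.25 Å long (0.24), C1-H1 is 1.47 Å long (0.35). This is the saddle point, and the calculation assigns it a barrier of 83.0 kcal/mol in electronic energy above the minimum at the reactant end of the path at B3LYP-D3(BJ)/def2-SVP in the gas phase. On the same geometries the second method yields a barrier of 90.1 kcal/mol in electronic energy above the minimum at the reactant end of the path at ωB97M-V/def2-TZVP//B3LYP-D3(BJ)/def2-SVP in the gas phase. Regarding the height, the blind forecast of 70.0 kcal/mol for the barrier in electronic energy above the minimum at the reactant end of the path at B3LYP-D3(BJ)/def2-SVP in the gas phase lies 13.0 kcal/mol under the calculated value.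

Where does this top lie relative to the bond changes? The blind forecast that the transition state would be central does not hold: judged by how far the bond changes have come, the transition state is late.

Next, the two carbon-hydrogen bonds, one on the ring and one on the ethyl end. For these, along the path C8-H8 and C1-H1 change together. As to the sequence of ring hydrogen and dihydrogen bond, the blind forecast that C1-H1 would change before H8-H1 along the path has the numbers leaning in its favour: the bond orders at the saddle point put C1-H1 ahead, though not by enough on every measure for a firm call. On the number of stages: the forecast that the path would run in two stages does not hold: the path has a single stage.

What remains is the product end, where the thing to check is how the three fragments stand toward each other and what the energy is there: 99% into the stretch of the path in which the bonds change, the electronic energy at B3LYP-D3(BJ)/def2-SVP in the gas phase stands at 70.6 kcal/mol above the minimum at the reactant end of the path; H8-H1 is 0.76 Å long (bond order 0.91), C8-H8 is 1.97 Å long (0.05), C3-O5 is 2.37 Å long (0.04), C1-H1 is 2.14 Å long (0.03).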